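Two bonds have to be made in `c1csc([C:7]#[N+:9][O-:4])c1.FC(F)(F)[CH:2]=[CH2:5]>>FC(F)(F)[C@H:2]1[C:7](c2cccs2)=[N:9][O:4][CH2:5]1`: C7-C2 and O4-C5. Nothing in the drawing is cut outright. C2-C5, the double bond of the alkene, drops to a single bond. C7-N9 is drawn triple on the left and double on the right. The formal charges on N9 and O4 in the left-hand structure are gone from the product. C7 and O4 are the two ends of the three-atom chain C7, N9, O4, while C2 and C5 are the two carbons of the alkene. The new ring has five atoms, C2, C7, N9, O4 and C5, with the trifluoromethyl group on C2 and the thiophene ring on C7.

As drawn, from left to right, this step is a 1,3-dipolar cycloaddition of a nitrile oxide to an alkene.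

How high is the saddle point between the separated molecules and this ring, and what does that height mean? Here the level is ωB97M-V/def2-TZVP//B3LYP-D3(BJ)/def2-SVP in the gas phase, energies are told in electronic energy and a barrier is measured from the separated molecules, save where something else is named. The calculation finds a 12.1 kcal/mol barrier in electronic energy above the separated molecules at ωB97M-V/def2-TZVP//B3LYP-D3(BJ)/def2-SVP in the gas phase.

Does that figure stay put once the bare electronic energy gives way to other kinds of energy? The vibrational zero point is the next term to bring in. This step then has a 12.8 kcal/mol barrier in electronic energy with zero-point energy above the separated molecules at ωB97M-V/def2-TZVP//B3LYP-D3(BJ)/def2-SVP in the gas phase. Next comes a 12.4 kcal/mol barrier in enthalpy above the separated molecules at ωB97M-V/def2-TZVP//B3LYP-D3(BJ)/def2-SVP in the gas phase.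

What about the free energy? The free energy of activation is the free energy of the saddle point minus that of the separated molecules, each in a chosen standard state. The calculation gives a 25.1 kcal/mol barrier in free energy (harmonic, 1 atm) above the separated molecules at ωB97M-V/def2-TZVP//B3LYP-D3(BJ)/def2-SVP in the gas phase.

Does the treatment of the low modes alter that figure? This treatment yields a 26.4 kcal/mol barrier in free energy (low modes after Grimme, 1 atm) above the separated molecules at ωB97M-V/def2-TZVP//B3LYP-D3(BJ)/def2-SVP in the gas phase.

And the standard state? The other standard state yields a 23.2 kcal/mol barrier in free energy (harmonic, 1 M) above the separated molecules at ωB97M-V/def2-TZVP//B3LYP-D3(BJ)/def2-SVP in the gas phase. With the low modes treated as before, this state yields a 24.5 kcal/mol barrier in free energy (low modes after Grimme, 1 M) above the separated molecules at ωB97M-V/def2-TZVP//B3LYP-D3(BJ)/def2-SVP in the gas phase.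

What do other levels say when the geometries stay as they are? The barrier in electronic energy above the separated molecules in the gas phase, always with the saddle point and the minima on both sides as optimised at B3LYP-D3(BJ)/def2-SVP, comes to 8.0 kcal/mol at B3LYP-D3(BJ)/def2-SVP, 13.1 kcal/mol at ωB97X-D/6-311+G(d,p), 15.1 kcal/mol at ωB97X-D/def2-TZVP and 12.1 kcal/mol at ωB97M-V/def2-TZVP.

How far from the geometry's own level do two of these values lie? Set against B3LYP-D3(BJ)/def2-SVP, ωB97X-D/6-311+G(d,p)//B3LYP-D3(BJ)/def2-SVP raises the barrier, counted from the separated molecules, by 5.1 kcal/mol; both barriers are in electronic energy in the gas phase. Set against B3LYP-D3(BJ)/def2-SVP, ωB97X-D/def2-TZVP//B3LYP-D3(BJ)/def2-SVP raises the barrier, counted from the separated molecules, by 7.1 kcal/mol; both barriers are in electronic energy in the gas phase.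

Where does the step lead, once the ring is closed? The step has a reaction energy that comes to -44.9 kcal/mol in electronic energy between the minima at the two ends of the path at ωB97M-V/def2-TZVP//B3LYP-D3(BJ)/def2-SVP in the gas phase. The path shows a reaction energy that comes to -36.5 kcal/mol in electronic energy between the minima at the two ends of the path at B3LYP-D3(BJ)/def2-SVP in the gas phase.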